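`C[O:2][C:9]Cl.N#Cc1ccc([SiH3:1])cc1`

The carbene carbon C9 of `C[O:2][C:9]Cl` carries a methoxy group, bound through O2, and a chlorine atom. The silicon atom Si1 of `N#Cc1ccc([SiH3:1])cc1` carries H1, two further hydrogens and a benzene ring with a cyano group in the para position. The whole step is drawn as `C[O:2][C:9]Cl.N#Cc1ccc([SiH3:1])cc1>>C[O:2][C@@H:9](Cl)[SiH2:1]c1ccc(C#N)cc1`. The step drawn here, read from left to right, is an insertion of a singlet carbene into the Si-H bond of a hydrosilane. On the right of the drawing, C9 holds the methoxy group, the chlorine, the silyl group and the former H1. Two bonds form, C9-Si1 and C9-H1, and one breaks, Si1-H1.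

The saddle point and the minima on both sides were optimised at B3LYP-D3(BJ)/def2-SVP; every other level discussed here is a single point on those geometries. How high is the barrier at the geometry's own level? What do the other levels give for the same saddle point, and what does each give for the reaction energy? How far does each barrier lie from the value at the geometry's own level?

For all that comes, here the level is B3LYP-D3(BJ)/def2-SVP in the gas phase, energies are told in electronic energy and a barrier is measured from the complex of the two partners, save where something else is named. The geometry's own level gives a barrier of 10.6 kcal/mol above the complex of the two partners, in electronic energy at B3LYP-D3(BJ)/def2-SVP in the gas phase. A second basis set with this same hybrid yields a barrier of 11.2 kcal/mol above the complex of the two partners, in electronic energy at B3LYP-D3(BJ)/6-31G(d)//B3LYP-D3(BJ)/def2-SVP in the gas phase. A second functional, on the basis set of the geometry's level, comes to a barrier of 6.0 kcal/mol above the complex of the two partners, in electronic energy at PBE0-D3(BJ)/def2-SVP//B3LYP-D3(BJ)/def2-SVP in the gas phase. A third functional enters with a barrier of 11.1 kcal/mol above the complex of the two partners, in electronic energy at M06-2X/6-31G(d)//B3LYP-D3(BJ)/def2-SVP in the gas phase. Its other basis set then gives a barrier of 12.3 kcal/mol above the complex of the two partners, in electronic energy at M06-2X/6-311+G(d,p)//B3LYP-D3(BJ)/def2-SVP in the gas phase.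

Now the reaction energies, level by level in the same sequence. The geometry's own level assigns the step a reaction energy of -56.2 kcal/mol between the minima at the two ends of the path, in electronic energy at B3LYP-D3(BJ)/def2-SVP in the gas phase. The second basis set gives a reaction energy of -55.2 kcal/mol between the minima at the two ends of the path, in electronic energy at B3LYP-D3(BJ)/6-31G(d)//B3LYP-D3(BJ)/def2-SVP in the gas phase. The second functional gives a reaction energy of -61.4 kcal/mol between the minima at the two ends of the path, in electronic energy at PBE0-D3(BJ)/def2-SVP//B3LYP-D3(BJ)/def2-SVP in the gas phase. The third functional comes to a reaction energy of -57.8 kcal/mol between the minima at the two ends of the path, in electronic energy at M06-2X/6-31G(d)//B3LYP-D3(BJ)/def2-SVP in the gas phase. Its other basis set gives a reaction energy of -57.1 kcal/mol between the minima at the two ends of the path, in electronic energy at M06-2X/6-311+G(d,p)//B3LYP-D3(BJ)/def2-SVP in the gas phase.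

There remains the distance of each barrier from the geometry's own level, taken once more in that sequence. For the second basis set, going from B3LYP-D3(BJ)/def2-SVP to B3LYP-D3(BJ)/6-31G(d)//B3LYP-D3(BJ)/def2-SVP, in electronic energy in the gas phase, moves the barrier, counted from the complex of the two partners, by 0.6 kcal/mol: the two values count as about the same. For the second functional, going from B3LYP-D3(BJ)/def2-SVP to PBE0-D3(BJ)/def2-SVP//B3LYP-D3(BJ)/def2-SVP, in electronic energy in the gas phase, lowers the barrier, counted from the complex of the two partners, by 4.6 kcal/mol. For the third functional, going from B3LYP-D3(BJ)/def2-SVP to M06-2X/6-31G(d)//B3LYP-D3(BJ)/def2-SVP, in electronic energy in the gas phase, moves the barrier, counted from the complex of the two partners, by 0.5 kcal/mol: the two values count as about the same. Finally, going from B3LYP-D3(BJ)/def2-SVP to M06-2X/6-311+G(d,p)//B3LYP-D3(BJ)/def2-SVP, in electronic energy in the gas phase, raises the barrier, counted from the complex of the two partners, by 1.7 kcal/mol.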